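The forecaster could see the two reactant structures, the bonds that change, the level of theory, the medium and what was asked; no number of the calculation lay before it. The reaction as drawn is `O=[N+]([O-])c1ccc([C:5]#[N+:7][CH2-:3])cc1.N#CC[C:9]#[CH:4]>>N#CC[C:9]1=[CH:4][C:5](c2ccc([N+](=O)[O-])cc2)=[N:7][CH2:3]1`. As drawn, from left to right, this step is a 1,3-dipolar cycloaddition of a nitrile ylide to an alkyne. Partner A is `[CH2-:3][N+:7]#[C:5]c1ccc([N+](=O)[O-])cc1`, which bears C3, C5 and N7, and partner B is `[CH:4]#[C:9]CC#N`, which bears C4 and C9.

In partner A, C5 is triply bonded to N7, and N7 is singly bonded to the methylene carbon C3. N7 bears a formal positive charge and C3 a formal negative one. C5 also carries a benzene ring with a nitro group at the para position. In partner B, C4 is the terminal carbon of the triple bond, and C9 carries a methylene group that ends in a cyano group. Two bonds form, C5-C4 and C3-C9. The product is drawn with a five-membered ring that holds one nitrogen. In that ring, C9 and C4 are joined by a double bond, as are C5 and N7, and C3 is a methylene carbon. The aryl ring on C5 and the chain on C9 thus end up on ring carbons with C4 between them. The nitro group and the cyano group are drawn alike on both sides.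

From the structures alone, the forecaster judged partner A to be the electron-rich partner. It reasoned that C3 would carry the largest share of the occupied frontier orbital (probably a mistake, since in a nitrile ylide of this kind that share usually lies on the nitrile carbon, C5), and hence that C3 should lead the attack. The forecaster argued that the triple bond of partner B would offer little electronic preference, since its cyano group would act only inductively across a saturated carbon. The forecaster expected a moderate difference between the two forming bonds at the transition state, with C3-C9 the shorter and C5-C4 the longer. The forecaster reasoned that the nitro group would drain electron density from partner A, and that this should raise the barrier somewhat. It assumed that the free energy would also carry the loss of translational and rotational freedom. The forecaster pictured forming bonds that would still be long and a partner A bent only partway, and it concluded that the transition state should lie early.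

What does the calculation find at the top of the path? The path runs in one stage. The saddle point carries a single imaginary frequency of 348i cm-1. Of the stretching of the two forming bonds in the imaginary mode, C5-C4 makes up 38%. Of the stretching of the two forming bonds in the imaginary mode, C3-C9 makes up 62%.

The distances at this point come next. The optimised structure has a C5-C4 distance of 2.37 Å at the transition state. The forecast of 2.55 Å for C5-C4 turned out 0.18 Å too long. For the bond between C3 and C9, the same structure shows a C3-C9 distance of 2.58 Å. The forecast of 2.25 Å for C3-C9 turned out 0.33 Å too short. C3-C9 at the transition state, 2.58 Å, is longer than C5-C4, 2.37 Å. The end of the path serves as the yardstick for both bonds: there the calculation has a C5-C4 distance of 1.48 Å at the product end of the path and a C3-C9 distance of 1.50 Å. Along the path C3-C9 and C5-C4 change together.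

For a measure of progress other than distance, the charges are IAO charges and the bond orders are of Wiberg's kind, in the IAO basis, at B3LYP-D3(BJ)/def2-SVP. The transition state shows a C5-C4 bond order of 0.22 at the transition state and a C3-C9 bond order of 0.19. C5-C4 has covered 20% of the way to its product bond order, and C3-C9 has covered 18% of the way to its product bond order. On average the two forming bonds stand at 19% of their change in bond order. The blind forecast that the transition state would be early holds: the saddle point is early. At the transition state, C5-C4 and C3-C9 are about equally far along, with a synchronicity of 0.96 at the transition state. Of the bonds drawn in the reactants, the transition state has a C4-C9 bond order of 2.65 at the transition state and a C3-N7 bond order of 1.47.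

What happens to the charge? Between the partners, partner A has given up 0.12 e of charge at the transition state, and partner B has taken up 0.12 e of charge at the transition state. On C5 the calculation sets a charge of -0.10 e on C5 at the reactant end of the path beside a charge of 0.07 e on C5 at the transition state. On C3 it sets a charge of -0.25 e on C3 at the reactant end of the path beside a charge of -0.25 e on C3 at the transition state.

How high is the climb? Unless something else is named, an energy here is a free energy (low modes after Grimme, 1 atm) at M06-2X/def2-TZVP on geometries from B3LYP-D3(BJ)/def2-SVP in the gas phase and a barrier is counted from the separated molecules. Partner A carries an electronic distortion energy of partner A of 9.1 kcal/mol at B3LYP-D3(BJ)/def2-SVP in the gas phase. Partner B carries an electronic distortion energy of partner B of 7.4 kcal/mol at B3LYP-D3(BJ)/def2-SVP in the gas phase. The two partners then meet with an electronic interaction energy of -12.9 kcal/mol between the two distorted partners at the transition state at B3LYP-D3(BJ)/def2-SVP in the gas phase. The 9.1 kcal/mol of electronic energy to distort partner A, the 7.4 kcal/mol of electronic energy to distort partner B and the electronic interaction energy of -12.9 kcal/mol between them add up to the barrier of 3.6 kcal/mol in electronic energy above the separated molecules at B3LYP-D3(BJ)/def2-SVP in the gas phase. For the whole step the calculation has a -74.2 kcal/mol reaction energy in free energy (low modes after Grimme, 1 atm) between the separate, relaxed molecules of the two sides at M06-2X/def2-TZVP//B3LYP-D3(BJ)/def2-SVP in the gas phase. The height of the step comes out as a barrier of 20.7 kcal/mol in free energy (low modes after Grimme, 1 atm) above the separated molecules at M06-2X/def2-TZVP//B3LYP-D3(BJ)/def2-SVP in the gas phase. The blind forecast of 21.0 kcal/mol for the barrier in free energy (low modes after Grimme, 1 atm) above the separated molecules at M06-2X/def2-TZVP//B3LYP-D3(BJ)/def2-SVP in the gas phase turned out 0.3 kcal/mol too high, which counts as a hit.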